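In `O=[CH:3][C:4]1([CH:8]=O)CO1` the carbon C4 belongs to a three-membered ring with a methylene group and an oxygen atom, and it carries two aldehyde groups. One aldehyde carbon is C3, the other is C8, and C8 bears the hydrogen H8.

What has to happen to reach `O=[CH2:3]` and `O=[C:8]=[C:4]1CO1`? C4-C3 breaks, C8-H8 breaks, and C3-H8 forms. C3 leaves with its oxygen and two hydrogens. C8 stays on C4, and C8-C4 rises to a double bond, while the small ring remains as drawn.

How are the reacting atoms arranged at the saddle point? C3, C4, C8 and H8 form a ring of four atoms there, with H8 passing from C8 to C3.

At which level were the structures found? The saddle point and the minima on both sides of it were optimised at B3LYP-D3(BJ)/def2-SVP, and every other level is a single point on those geometries. As a convention for what comes next, energies are given in electronic energy at B3LYP-D3(BJ)/def2-SVP in the gas phase, unless something else is named, and a barrier is counted from the minimum at the reactant end of the path.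

How high is the barrier at the geometry's own level, and what does the step cost between its two ends? The calculation finds a barrier of 67.4 kcal/mol in electronic energy above the minimum at the reactant end of the path at B3LYP-D3(BJ)/def2-SVP in the gas phase. For the two ends of the path it yields a reaction energy of 43.0 kcal/mol in electronic energy between the minima at the two ends of the path at B3LYP-D3(BJ)/def2-SVP in the gas phase.

What is the share of the dispersion term? With that term left out, the result is a barrier of 67.2 kcal/mol in electronic energy above the minimum at the reactant end of the path at B3LYP/def2-SVP//B3LYP-D3(BJ)/def2-SVP in the gas phase. As for the difference, at B3LYP-D3(BJ)/def2-SVP, in electronic energy, the D3(BJ) dispersion term moves the barrier, counted from the minimum at the reactant end of the path, by 0.1 kcal/mol, which counts as about the same.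

What does the next level in the series give? The single points there lead to a barrier of 74.3 kcal/mol in electronic energy above the minimum at the reactant end of the path at M06-2X/def2-TZVP//B3LYP-D3(BJ)/def2-SVP in the gas phase, beside a reaction energy of 45.5 kcal/mol in electronic energy between the minima at the two ends of the path at M06-2X/def2-TZVP//B3LYP-D3(BJ)/def2-SVP in the gas phase. Against the geometry's own level, in electronic energy in the gas phase, the change from B3LYP-D3(BJ)/def2-SVP to M06-2X/def2-TZVP//B3LYP-D3(BJ)/def2-SVP raises the barrier, counted from the minimum at the reactant end of the path, by 6.9 kcal/mol.

And the remaining level? Here the computed values are a barrier of 73.4 kcal/mol in electronic energy above the minimum at the reactant end of the path at ωB97M-V/def2-TZVP//B3LYP-D3(BJ)/def2-SVP in the gas phase and a reaction energy of 45.9 kcal/mol in electronic energy between the minima at the two ends of the path at ωB97M-V/def2-TZVP//B3LYP-D3(BJ)/def2-SVP in the gas phase. Set against the geometry's own level, in electronic energy in the gas phase, the change from B3LYP-D3(BJ)/def2-SVP to ωB97M-V/def2-TZVP//B3LYP-D3(BJ)/def2-SVP raises the barrier, counted from the minimum at the reactant end of the path, by 6.0 kcal/mol.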